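I start with what is drawn. The reaction is `C[CH2:8][O:6][CH3:2].CC(C)[N:9]=[CH2:1]>>[O:6]=[CH2:2].CC(C)[N:9]([CH3:1])[CH2:8]C`. O6 carries two groups: a methyl carbon, C2, and an ethyl group bound through C8. N9 carries an isopropyl group and stands double-bonded to C1, a bare methylene end. H2 sits on C2.

Now I read the right side. C2 and O6 leave as a small molecule, double-bonded to each other, and C2 keeps two hydrogens. N9 ends with three carbon groups: the isopropyl group, the ethyl group through C8, and a methyl group that is C1 carrying the former H2.

So I can list the changes. Two bonds form, C1-H2 and N9-C8. Two bonds break, C2-H2 and C8-O6. C2-O6 gains double-bond character, and C1-N9 drops to a single bond. The reacting atoms make a ring of six: C1, H2, C2, O6, C8, N9.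

What would one expect from these structures alone? The forecaster thought the shift of H2 from C2 to C1 would be the comfortable motion. It reasoned that the lone pairs on O6 would push electron density into C2-H2. The forecaster judged the passage of the ethyl group from O6 to N9 to be the hard part. It reasoned that C8 would have to cross the ring front-side with no possibility of inversion. It reasoned that this passage would dominate the barrier. The forecaster expected C2-H2 to lengthen first. H2 would then bond to C1. The ethyl group would finish its passage only after that. The forecaster expected a path in two stages through a single transition state. The forecaster pictured that transition state in the middle of the path.

I commit to the conventions now. The level is B3LYP-D3(BJ)/def2-SVP in the gas phase and the energies are given in electronic energy, unless something else is named; a barrier is counted from the complex of the two partners. By bond order is meant the Wiberg bond order in the IAO basis, by charge the IAO charge.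

First I want the height of the climb. The calculation gives a barrier of 80.4 kcal/mol in electronic energy above the complex of the two partners at B3LYP-D3(BJ)/def2-SVP in the gas phase. Beside it stands a barrier of 86.8 kcal/mol in electronic energy above the complex of the two partners at ωB97M-V/def2-TZVP//B3LYP-D3(BJ)/def2-SVP in the gas phase. On the height of the climb, the blind forecast of 50.0 kcal/mol for the barrier in electronic energy above the complex of the two partners at B3LYP-D3(BJ)/def2-SVP in the gas phase came out 30.4 kcal/mol too low.

Where is the top? The transition state comes at 28% of the stretch of the path in which the bonds change. I look at the four bonds at that spot, and at 28% of the stretch of the path in which the bonds change the electronic energy at B3LYP-D3(BJ)/def2-SVP in the gas phase is 80.4 kcal/mol above the complex of the two partners, with C1-H2 at 2.31 Å (bond order 0.04), N9-C8 at 2.11 Å (0.37), C2-H2 at 1.13 Å (0.90), C8-O6 at 2.11 Å (0.42). Which of the four has come furthest there? At the transition state, C8-O6 is further along than N9-C8, and at the transition state, N9-C8 is further along than C2-H2. What about the two bonds to H2? C2-H2 and C1-H2 are about equally far along at the transition state. The blind forecast that the transition state would be central does not hold: judged by how far the bond changes have come, the transition state is early.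

I move on along the path. The ethyl carbon is my next concern, so I check C8 between O6 and N9, with H2 still in view. In the middle of the stretch, at 50% of the stretch of the path in which the bonds change the electronic energy at B3LYP-D3(BJ)/def2-SVP in the gas phase is 57.9 kcal/mol above the complex of the two partners, with C1-H2 at 2.21 Å (bond order 0.09), N9-C8 at 1.72 Å (0.82), C2-H2 at 1.17 Å (0.84), C8-O6 at 2.28 Å (0.05).

Do the bonds change together or one after the other? I take the ethyl carbon's two bonds. C8-O6 is half changed at 25% of the stretch of the path in which the bonds change, and N9-C8 is half changed at 34% of that stretch. Then I take the two bonds to H2. C2-H2 is half changed at 89% of that stretch, and C1-H2 is half changed at 89% of that stretch.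

Now I set the pairs against each other. Along the path C2-H2 lags behind C8-O6. Along the path C1-H2 lags behind N9-C8. The blind forecast that the ethyl group would finish its passage only after the shift of H2 does not hold: the ethyl group moves first. Turning to the sequence at the hydrogen, the blind forecast that C2-H2 would change before C1-H2 along the path does not hold: along the path C2-H2 and C1-H2 change together. The forecast that the path would run in two stages holds: the path runs in two stages through a single transition state, with no minimum between them.

One more look is due. Then I turn to H2 and its two carbons, C2 and C1. Near the close of the stretch, at 99% of the stretch of the path in which the bonds change the electronic energy at B3LYP-D3(BJ)/def2-SVP in the gas phase is 11.5 kcal/mol above the complex of the two partners, with C1-H2 at 1.13 Å (bond order 0.85), N9-C8 at 1.45 Å (1.00), C2-H2 at 1.85 Å (0.09), C8-O6 at 2.63 Å (0.01). At 99% of that stretch the path is not yet at its end: the energy there lies 16.6 kcal/mol above the minimum at the product end of the path. The step has a reaction energy of -5.1 kcal/mol in electronic energy between the minima at the two ends of the path at B3LYP-D3(BJ)/def2-SVP in the gas phase.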